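The reaction as drawn is `CC(=O)[N-:4][N+:1](C)=[CH2:5].c1ccc([C:8]#[CH:2])nc1>>CC(=O)[N:4]1[N:1](C)[CH2:5][C:8](c2ccccn2)=[CH:2]1`. The step drawn here, read from left to right, is a 1,3-dipolar cycloaddition of an azomethine imine to an alkyne.

The azomethine imine is a chain of three atoms: N4, N1 and C5. N4 bears the formal negative charge and an acetyl group, whose carbonyl carbon is bonded directly to it. N1, the central atom, bears the formal positive charge and a methyl group, and it is double-bonded to C5. C5 is a methylene end with two hydrogens and no other substituent. The alkyne is a terminal one: C2 bears a single hydrogen, and C8 bears a pyridine ring, attached through the ring carbon next to the ring nitrogen. That ring nitrogen stands two bonds away from C8.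

Two bonds form: C5-C8, which joins the methylene end to the carbon bearing the pyridine ring, and N4-C2, which joins the acetyl-bearing nitrogen to the carbon bearing the hydrogen. C5-N1 drops to a single bond, and C8-C2 drops from a triple to a double bond. The product holds a new five-membered ring of N4, N1, C5, C8 and C2, in which both nitrogens are neutral as drawn. In this ring, C5 is a methylene carbon bonded to N1 and C8, and the double bond joins C8, with its pyridine ring, to C2, with its hydrogen.

In this class two molecules meet at the saddle point; level, geometries and harmonic frequencies: B3LYP-D3(BJ)/def2-SVP; ideal gases, 298.15 K, 1 atm each; barriers count from the separated molecules. To reach a free energy of activation the electronic barrier is corrected for zero-point energy, for thermal enthalpy and, through minus the temperature times its change, for entropy. This step has an electronic barrier of 3.5 kcal/mol; in free energy it stands at 17.0 kcal/mol: a correction of +13.5 kcal/mol. +12.9 kcal/mol is the entropy term by itself: where two molecules moved and turned freely, one unit does so at the saddle point, and the rest has become vibration. +13.2 kcal/mol is the median correction over 65 of the class's steps, and +11.8 kcal/mol to +15.0 kcal/mol holds four in five of them; the step told here lies inside that range. To estimate a further step of this class, add 13.2 kcal/mol to its electronic barrier and expect to be within 1.8 kcal/mol, as for at least four in five counted steps. Applied here the rule yields 16.7 kcal/mol, the calculation 17.0 kcal/mol; that leaves 0.3 kcal/mol, which is inside the margin.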